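`C[O:1][C:4]1(O)C[O:6][CH2:9]1`

The ring of atoms in which the bonds change has four members at the saddle point, O1, C4, O6 and C9, and the step is drawn as `C[O:1][C:4]1(O)C[O:6][CH2:9]1>>C[O:1][CH2:9][C:4]1(O)C[O:6]1`. This step is classed by the bonds that change in it: two carbon-oxygen bonds form and two carbon-oxygen bonds break; the other members are steps that start from one molecule, taken from two public data sets and computed anew, that share this pattern. Of a structure only the changing bonds, and which of them have an atom in common, decide on membership; 9 non-hydrogen atoms is the largest member's size. The reactant is an oxetane. Its ring runs from C4 through an unlabelled methylene carbon to O6, on to the methylene carbon C9 and back to C4, four ring atoms in all. C4 bears no hydrogen: its neighbours are those two ring carbons, a hydroxyl oxygen and the methoxy oxygen O1, whose other bond goes to a methyl group. O6 is the ring ether oxygen, bonded to C9 and the unlabelled methylene carbon. C9 carries two hydrogens. No atom in the molecule has a formal charge. C4-O1 breaks and C9-O1 forms, which moves the methoxy group from C4 to C9. C9-O6 breaks and C4-O6 forms, which moves the ring oxygen O6 from C9 to C4. New in the product is an epoxide ring of three atoms: C4, O6 and the unlabelled methylene carbon. C4 now bears O6 in that ring, and C9 is the methylene carbon of a methoxymethyl group on C4, bonded to O1. The two barriers are taken from the minimum at the reactant end of the path; one level serves throughout, B3LYP-D3(BJ)/def2-SVP, for geometries and harmonic frequencies too; free energies are for an ideal gas at 1 atm, 298.15 K; in this class one molecule passes through the saddle point. To the electronic barrier are added the changes in zero-point energy and thermal enthalpy and the entropy term, which is minus the temperature times the change in entropy. In free energy the barrier of this step reads 73.4 kcal/mol, in electronic energy 77.0 kcal/mol: they differ by the correction, -3.6 kcal/mol. One molecule keeps its translation and nearly all its rotation: the entropy term alone comes to -0.8 kcal/mol. 127 of this class's steps give a median correction of -3.5 kcal/mol; their middle four fifths span -4.9 kcal/mol to -2.6 kcal/mol; the step told here lies inside that range. With only the electronic barrier of a further step in hand: take off 3.5 kcal/mol, keep 1.4 kcal/mol as margin; at least four of five counted steps lay inside. 77.0 kcal/mol less 3.5 kcal/mol leaves 73.5 kcal/mol; computed: 73.4 kcal/mol; the gap, 0.1 kcal/mol, lies inside the margin.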